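The forecaster thought of the step as a single reorganisation of a fused bicyclic lactone. The structures themselves are plain to read. In the reactant `C[C@@:2]12C[O:7][C:1](=O)[C@@H:8]1C2` a three-membered carbon ring and a five-membered lactone ring share the edge between C2 and C8. C2 carries a methyl group, C8 is joined to the carbonyl carbon C1, and the ring oxygen O7 links C1 to a methylene group that is itself attached to C2. In the product `C[C@@:2]1(C[CH:8]=[C:1]=O)C[O:7]1` O7 sits in a three-membered ring made of C2, that methylene group and O7, while C8 and C1 belong to a ketene at the end of a side chain. To get from one to the other, C2-C8 breaks, C1-O7 breaks, and C2-O7 forms.

The forecaster reasoned that three bonds change at once with scant polar assistance. It reasoned that the methyl group on C2 would give only weak support to positive character developing there as O7 arrives. Coordinated reorganisations of sigma bonds under the geometric constraint of two rings were expected to be costly, and the guessed barrier was set on that reasoning. For the geometry, the forecaster argued that the cleavage of the bond between C2 and C8 should be advanced, since it supplies the electrons that make the ketene. The forecaster thought that the new bond from O7 to C2 should be substantially formed in order to stabilise C2 as the small carbon ring opens. The forecaster concluded that the epoxide would have to be largely built before the system could relax, so the transition state was expected to look like the product.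

Geometry comes up next. The optimised saddle point has a single imaginary frequency of 571i cm-1, and its reacting atoms C1, C2, O7 and C8 form a ring of four atoms. The oxygen has to travel toward C2, and the saddle point shows a C2-O7 distance of 2.00 Å at the transition state, on the way to a C2-O7 distance of 1.43 Å at the product end of the path. On this length, the blind forecast of 1.95 Å for C2-O7 at the transition state was 0.05 Å too short, which counts as a hit. The shared edge of the two rings starts with a C2-C8 distance of 1.51 Å at the reactant end of the path and reaches a C2-C8 distance of 2.31 Å at the transition state. For the opening edge, the forecast of 2.15 Å for C2-C8 was 0.16 Å too short. The acyl-oxygen bond goes from a C1-O7 distance of 1.37 Å at the reactant end of the path to a C1-O7 distance of 1.60 Å at the transition state.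

How far has each bond come? A convention is needed here: by bond order is meant the Wiberg bond order in the IAO basis, by charge the IAO charge, at B3LYP-D3(BJ)/def2-SVP. In these terms C2-C8 has made 83% of its change in bond order at the transition state, whereas C2-O7 has made 35% of its change in bond order and C1-O7 has made 40% of its change in bond order. The ketene bond stands at a bond order of 1.43 for C8-C1. As for the sequence, along the path C2-C8 changes before C2-O7, and along the path the bonds change in one stage. The motion over the top is distributed in its own way: C2-O7 makes up 55% of the stretching of the three forming and breaking bonds in the imaginary mode, C1-O7 makes up 41% of the stretching of the three forming and breaking bonds in the imaginary mode, and C2-C8 makes up 4% of the stretching of the three forming and breaking bonds in the imaginary mode. The charges tell where the electrons of the opened edge sit. C2 goes from a charge of 0.02 e on C2 at the reactant end of the path to a charge of 0.26 e on C2 at the transition state. C8 goes from a charge of -0.19 e on C8 at the reactant end of the path to a charge of -0.39 e on C8 at the transition state. Averaging over the bonds, on average the three forming and breaking bonds stand at 53% of their change in bond order, with a synchronicity of 0.71 at the transition state. The blind forecast that the transition state would be late does not hold: this is a central transition state.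

What remains is the energy. For everything that comes next, the level is ωB97M-V/def2-TZVP//B3LYP-D3(BJ)/def2-SVP in the gas phase and the energies are given in electronic energy, unless something else is named; a barrier is counted from the minimum at the reactant end of the path. The two ends of the path are separated by a reaction energy in electronic energy between the minima at the two ends of the path at ωB97M-V/def2-TZVP//B3LYP-D3(BJ)/def2-SVP in the gas phase that comes to 36.5 kcal/mol. The height of the saddle point was evaluated with three functionals on one set of structures: keeping the structures of the saddle point and of the minima on both sides as B3LYP-D3(BJ)/def2-SVP gave them, the barrier in electronic energy above the minimum at the reactant end of the path in the gas phase is 75.3 kcal/mol at B3LYP-D3(BJ)/def2-SVP, 83.0 kcal/mol at M06-2X/def2-TZVP and 79.4 kcal/mol at ωB97M-V/def2-TZVP. Against that last value, the blind forecast of 40.0 kcal/mol for the barrier in electronic energy above the minimum at the reactant end of the path at ωB97M-V/def2-TZVP//B3LYP-D3(BJ)/def2-SVP in the gas phase was 39.4 kcal/mol too low.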